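`C[C:8]#[N+:4][S-:6].CC(=O)c1ccc([C:1]#[CH:7])cc1`

In the left-hand molecule, C8 carries a methyl group and is joined by a triple bond to N4, which bears the formal positive charge; S6, the terminal atom, is bonded to N4 alone and bears the formal negative charge. In the other molecule, C7 is the terminal carbon of a triple bond and carries a hydrogen, while C1 is bonded to a benzene ring that has an acetyl group in the position opposite to C1. The acetyl group stands on no reacting atom. As drawn, the reaction is `C[C:8]#[N+:4][S-:6].CC(=O)c1ccc([C:1]#[CH:7])cc1>>CC(=O)c1ccc(-[c:1]2[c:8](C)[n:4][s:6][cH:7]2)cc1`.

Two bonds form, C8-C1 and S6-C7. Each of them joins an end of the three-atom chain C8, N4, S6 to an end of the carbon pair C1, C7. They close a five-membered ring of C1, C8, N4, S6 and C7, in which the methyl group stays on C8, the aryl ring on C1 and the hydrogen on C7. C8-N4 and C1-C7, drawn as triple bonds on the left, are ring bonds on the right. The step drawn here, read from left to right, is a 1,3-dipolar cycloaddition of a nitrile sulfide to an alkyne.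

The drawn structures leave open where the transition state lies on the path and how high the barrier is. Throughout, energies are given in electronic energy at B3LYP-D3(BJ)/def2-SVP in the gas phase, unless something else is named, and a barrier is counted from the complex of the two partners. By bond order is meant the Wiberg bond order in the IAO basis, by charge the IAO charge. In the calculation, the path has a single stage.

The atoms to look at along the path are C8 and C1 on the one hand, S6 and C7 on the other, the two pairs that must end up bonded. On the climb, at 24% of the stretch of the path in which the bonds change the electronic energy at B3LYP-D3(BJ)/def2-SVP in the gas phase is 12.4 kcal/mol above the complex of the two partners, with C8-C1 at 2.44 Å (bond order 0.17), S6-C7 at 2.57 Å (0.27). Where does the transition state lie? The transition state lies at 28% of the stretch of the path in which the bonds change. Judged by how far the bond changes have come at the transition state, 20% on average (under 40% early, over 60% late), the transition state is early; the per cent of the stretch says where it lies on the way, which is another measure.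

How high is the barrier at that point? The calculation gives a barrier of 12.6 kcal/mol in electronic energy above the complex of the two partners at B3LYP-D3(BJ)/def2-SVP in the gas phase, and beside it stands a barrier of 15.1 kcal/mol in electronic energy above the complex of the two partners at ωB97M-V/def2-TZVP//B3LYP-D3(BJ)/def2-SVP in the gas phase.

On the descent, the same four atoms, C8, C1, S6 and C7, are the ones to look at. At 77% of the stretch of the path in which the bonds change the electronic energy at B3LYP-D3(BJ)/def2-SVP in the gas phase is 33.9 kcal/mol below the complex of the two partners, with C8-C1 at 1.65 Å (bond order 0.97), S6-C7 at 2.13 Å (0.94). At 77% of that stretch the path is not yet at its end: the energy there lies 37.5 kcal/mol above the minimum at the product end of the path. The step as drawn has a reaction energy of -71.4 kcal/mol in electronic energy between the minima at the two ends of the path at B3LYP-D3(BJ)/def2-SVP in the gas phase.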